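Notes for later, one step: `[CH:2]#[N+:1][CH2-:3].FC(F)[C:8]1=[CH:9]CCCC1>>FC(F)[C@:8]12CCCC[C@H:9]1[CH2:3][N:1]=[CH:2]2`.

The forecaster reasoned, probably mistakenly, that C3 would be the nucleophilic end of the nitrile ylide and that C2 would be the electrophilic end; in the usual picture of this ylide, the nucleophilic end is C2. As drawn, from left to right, this step is a 1,3-dipolar cycloaddition of a nitrile ylide to an alkene. Partner A is `[CH:2]#[N+:1][CH2-:3]`, which bears N1, C2 and C3, and partner B is `FC(F)[C:8]1=[CH:9]CCCC1`, which bears C8 and C9. Reading the drawing: C2 carries one hydrogen, N1 carries the formal positive charge, and C3 is a methylene end with the formal negative charge. In the other molecule C8 and C9 share the double bond of a six-membered ring, C8 also carries the difluoromethyl group, and C9 carries one hydrogen. Two bonds form, C2-C8 and C3-C9, while N1-C2 drops from a triple to a double bond and C8-C9 drops to a single bond. The product has a five-membered ring fused to a six-membered ring, with a carbon-nitrogen double bond inside the new ring.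

The forecaster judged the alkene essentially unactivated. It reasoned that the difluoromethyl group would act only by induction. It thought that this group would also obstruct approach at C8. Both effects were expected to point the same way. The forecaster concluded that C3-C9 should be the shorter of the two bonds at the saddle point and that C2-C8 should be the longer. The forecaster expected a highly reactive partner A and a very exergonic reaction, and it concluded that the transition state should lie early. The electronic barrier should be low. Bringing two molecules together should cost a large entropic penalty, and the obstruction at C8 should add to that. The forecaster concluded that these terms would put the free-energy barrier well clear of the electronic one.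

Now the optimised saddle point, bond by bond. Its structure has C2-C8 at 2.34 Å at the transition state. The forecast of 2.55 Å for C2-C8 turned out 0.21 Å too long. The partner bond comes next, and the calculation has C3-C9 at 2.49 Å. The forecast of 2.25 Å for C3-C9 turned out 0.24 Å too short. Side by side, C2-C8 at the transition state, 2.34 Å, is shorter than C3-C9, 2.49 Å. For scale, the finished ring has C2-C8 at 1.53 Å at the product end of the path and C3-C9 at 1.55 Å.

How far have the bonds come? By bond order is meant the Wiberg bond order in the IAO basis, by charge the IAO charge, at B3LYP-D3(BJ)/def2-SVP. The two new bonds appear as C2-C8 with a bond order of 0.25 at the transition state and C3-C9 with a bond order of 0.26. Among the bonds already present in the reactants, the saddle point has C8-C9 with a bond order of 1.58 and N1-C3 with a bond order of 1.44. In terms of progress, C2-C8 has made 26% of its change in bond order, and C3-C9 has made 26% of its change in bond order. On average the two forming bonds stand at 26% of their change in bond order. The blind forecast that the transition state would be early holds: this is an early transition state. At the transition state, C3-C9 and C2-C8 are about equally far along. Along the path the bonds change in one stage.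

Charge moves between the molecules at this point as well: partner A has given up 0.10 e of charge at the transition state, and partner B has taken up 0.10 e of charge at the transition state.

Energies next. Here the level is B3LYP-D3(BJ)/def2-TZVP//B3LYP-D3(BJ)/def2-SVP in the gas phase, energies are told in free energy (low modes after Grimme, 1 atm) and a barrier is measured from the separated molecules, save where something else is named. Across the frontier orbitals of the two molecules, the gap from the HOMO of partner B to the LUMO of partner A at B3LYP-D3(BJ)/def2-SVP, 6.7 eV, is larger than the gap from the HOMO of partner A to the LUMO of partner B at B3LYP-D3(BJ)/def2-SVP, 5.6 eV. Reaching the saddle-point geometry has its price, and here the electronic distortion energy of partner A at B3LYP-D3(BJ)/def2-SVP in the gas phase, 12.8 kcal/mol, is larger than that of partner B, 7.5 kcal/mol. Once distorted, the partners meet with an electronic interaction energy of -13.2 kcal/mol between the two distorted partners at the transition state at B3LYP-D3(BJ)/def2-SVP in the gas phase. The 12.8 kcal/mol of electronic energy to distort partner A, the 7.5 kcal/mol of electronic energy to distort partner B and the electronic interaction energy of -13.2 kcal/mol between them add up to the barrier of 7.1 kcal/mol in electronic energy above the separated molecules at B3LYP-D3(BJ)/def2-SVP in the gas phase. Past the saddle point lies the product, with a -40.6 kcal/mol reaction energy at B3LYP-D3(BJ)/def2-TZVP//B3LYP-D3(BJ)/def2-SVP in the gas phase, in free energy (low modes after Grimme, 1 atm), between the separate, relaxed molecules of the two sides. On the height of the saddle point, the calculation gives a barrier of 23.7 kcal/mol at B3LYP-D3(BJ)/def2-TZVP//B3LYP-D3(BJ)/def2-SVP in the gas phase, in free energy (low modes after Grimme, 1 atm), above the separated molecules. The blind forecast of 22.0 kcal/mol for the barrier in free energy (low modes after Grimme, 1 atm) above the separated molecules at B3LYP-D3(BJ)/def2-TZVP//B3LYP-D3(BJ)/def2-SVP in the gas phase turned out 1.7 kcal/mol too low, which counts as a hit. For steps of this kind the more reliable ωB97M-V/def2-TZVP puts the reaction energy about 12 kcal/mol lower than B3LYP-D3(BJ)/def2-TZVP does, which would make it about -53 kcal/mol in free energy for this step.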